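The question is which bonds are made and which are lost in the step `COc1cccc([C:3]([CH:5]=[CH2:6])=[N+:1]=[N-:7])c1>>COc1cccc([C:3]2=[CH:5][CH2:6][N:7]=[N:1]2)c1`, and what molecule stands on each side of it. As drawn, from left to right, this step is a 1,5-electrocyclisation of a vinyldiazo compound to a 3H-pyrazole. The bond to be made is C6-N7: a new bond forms between the methylene end of the vinyl group and the outer nitrogen of the diazo group. As drawn, no bond breaks outright. C6-C5 drops to a single bond, and C5-C3 rises to a double bond. The link from C3 to N1 is drawn double in the reactant and single in the product. The reactant is an open-chain vinyldiazo compound: C3 holds both the vinyl group, made up of C5 and C6, and the diazo group, whose inner nitrogen N1 bears a formal positive charge and whose outer nitrogen N7 bears a formal negative charge. The product is a neutral molecule with a five-membered ring of three carbons and two nitrogens. C3 carries a benzene ring with a methoxy group meta to C3. C6 carries two hydrogens and N7 none, so the two atoms that join bear no substituent. In this class one molecule becomes another; both reaction energies are differences between the reactant and the product, each at its lowest located minimum, product side less reactant side; the level is B3LYP-D3(BJ)/def2-SVP in the gas phase, for geometries and harmonic frequencies too; each species counts as an ideal gas at 1 atm, 298.15 K. In electronic energy the reaction energy is -9.1 kcal/mol, in free energy -6.3 kcal/mol: this step's correction comes to +2.8 kcal/mol. Of this correction +0.5 kcal/mol is zero-point energy and thermal enthalpy and +2.3 kcal/mol the entropy term. Whatever the class, over 14,077 computed steps in which one molecule becomes another, the largest with 26 non-hydrogen atoms, 0.0 kcal/mol is the median correction, and from -1.7 kcal/mol to +2.8 kcal/mol lie four in five; where no class is known, nothing is added to the electronic reaction energy; keep a margin of 2.8 kcal/mol. In this class by itself 97 steps are counted: a median correction of +1.8 kcal/mol, with four in five from +1.0 kcal/mol to +2.4 kcal/mol; the step told here stands over that range. The finer rule puts the reaction energy in free energy of a further step of the class at its electronic reaction energy plus 1.8 kcal/mol, margin 0.8 kcal/mol, that range's farthest reach from its median; neither margin says how accurate a reaction energy is at this level: each measures the spread of the correction. Here the rule by the count of molecules leaves -9.1 kcal/mol as it stands, and the calculation gives -6.3 kcal/mol: a gap of 2.8 kcal/mol, inside that rule's margin of 2.8 kcal/mol. By the class's median, -9.1 kcal/mol plus 1.8 kcal/mol, the estimate for this step is -7.3 kcal/mol: a gap of 1.0 kcal/mol to the computed -6.3 kcal/mol, outside the class's margin of 0.8 kcal/mol; on this step the class's rule is the closer of the two.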